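`CC(C)(C)O[C:9]1=[CH:3][C@H:5]([SiH3:7])[CH:4]=[CH:8]1`

Si7-C4 is the bond to make and Si7-C5 the bond to break in `CC(C)(C)O[C:9]1=[CH:3][C@H:5]([SiH3:7])[CH:4]=[CH:8]1>>CC(C)(C)O[C:9]1=[CH:8][C@@H:4]([SiH3:7])[CH:5]=[CH:3]1`. One silicon atom with its three hydrogens leaves C5 and ends up on C4, and C4 and C5 are directly joined in the ring. So the silyl group steps over to the next ring carbon.

What has to happen to the rest of the ring? The ring has five members, all of them carbon: C9, C3, C5, C4 and C8. In the reactant C9-C3 and C4-C8 are double bonds, joined through C8-C9, and C5 carries four single bonds: to C3, to C4, to silicon and to hydrogen. A ring carbon that takes on silicon gives up a double bond, and a ring carbon that loses silicon gains one. Thus C4-C8 drops to a single bond and C5-C3 rises to a double bond. Two changes remain in the ring: C9-C3 drops to a single bond and C8-C9 rises to a double bond.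

What does the ring look like at the end? In the product C5-C3 and C8-C9 are double bonds, joined through C9-C3, and the ring carbon with four single bonds is now C4. All six changes belong to the same step: one bond forms, one breaks, and four change order.

Where does the tert-butoxy group stand? It sits on C9 through its oxygen on both sides of the arrow. In the reactant C3 links C9 to C5, the carbon with silicon; in the product C8 links C9 to C4, the carbon with silicon. Written without labels, the two structures have the same connectivity and differ in the sense of the stereocentre that bears silicon: they are mirror images.

How high is the barrier to this silyl shift?

Each number in a solvent rests on single points at the gas-phase geometries, in electronic energy at B3LYP-D3(BJ)/def2-SVP, and is set against the gas phase; the barrier is counted from the minimum at the reactant end of the path; up to 0.5 kcal/mol counts as about the same. For this step the calculation finds a barrier of 15.5 kcal/mol in the gas phase.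

In the conductor-like model acetonitrile lowers the barrier by 0.4 kcal/mol and toluene lowers it by 0.2 kcal/mol: both count as about the same as in the gas phase.

In SMD acetonitrile lowers the barrier by 0.5 kcal/mol and toluene lowers it by 0.1 kcal/mol: both count as about the same as in the gas phase.

For each solvent the two continuum models, the conductor-like one and SMD, give barriers within 0.5 kcal/mol of each other.

The charges are IAO charges. The labelled atoms are the five ring carbons C3, C4, C5, C8 and C9 and the silicon Si7; at them Si7-C4 forms, Si7-C5 breaks, C5-C3 and C8-C9 rise to double bonds, and C4-C8 and C9-C3 drop to single bonds. At the transition state the labelled atoms bear about as much charge, signs aside, as at the reactant end of the path. Take 100 steps computed alike whose labelled atoms bear about as much charge, signs aside, at the transition state: acetonitrile in the conductor-like model lowers the barrier in 48 of them, leaves it about the same in 35 and raises it in 17; this step is among the 35 with about the same barrier; in SMD acetonitrile leaves this step's barrier about the same.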